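Nothing here goes unchecked, so begin with the drawing: `c1ccc(-[c:6]2nc[cH:7][n:4][n:8]2)cc1.Cl[C:2]#[CH:9]>>Cl[c:2]1[c:6](-c2ccccc2)nc[cH:7][cH:9]1.[N:4]#[N:8]`. The ring of `c1ccc(-[c:6]2nc[cH:7][n:4][n:8]2)cc1` has six atoms, three of them nitrogen, and a phenyl group hangs on it. That phenyl group sits on C6, which is bonded to N8; C7 carries a hydrogen and is bonded to N4; N8 and N4 are bonded to each other. In `[CH:9]#[C:2]Cl` C2 carries the chlorine and C9 a hydrogen. Compare the two sides of the arrow: C6-C2 and C7-C9 form, C6-N8 and N4-C7 break, and N8 and N4 leave as `N#N`. In `Cl[c:2]1[cH:9][cH:7]cn[c:6]1-c1ccccc1` the chlorine on C2 stands next to the phenyl group on C6, and C7 is joined to C9. Check each label against the drawing before going on.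

What is this step, then? The step drawn here, read from left to right, is a Diels-Alder reaction of a triazine or pyridazine with an alkyne in which dinitrogen leaves in the same kinetic step. From the saddle point the path followed at this level leads down to the aromatic ring and dinitrogen and passes the bicyclic adduct's geometry without stopping at a minimum.

Before any energy is trusted, the terms must be plain: the level here is B3LYP-D3(BJ)/def2-SVP in the gas phase and the kind of energy electronic energy, save where another is named; a barrier is measured from the complex of the two partners. By bond order is meant the Wiberg bond order in the IAO basis.

Look at C6 and C2, then at C7 and C9: how far apart are they near the start of the stretch? In the calculation, at 2% of the stretch of the path in which the bonds change the electronic energy at B3LYP-D3(BJ)/def2-SVP in the gas phase is 18.7 kcal/mol above the complex of the two partners, with C6-C2 at 2.65 Å (bond order 0.07), C7-C9 at 2.34 Å (0.13), C6-N8 at 1.36 Å (1.33), N4-C7 at 1.35 Å (1.39).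

Where does the transition state lie? The transition state comes at 16% of the stretch of the path in which the bonds change. How high is that saddle point? The climb comes out as a 25.9 kcal/mol barrier in electronic energy above the complex of the two partners at B3LYP-D3(BJ)/def2-SVP in the gas phase. Beside it stands a 29.0 kcal/mol barrier in electronic energy above the complex of the two partners at ωB97M-V/def2-TZVP//B3LYP-D3(BJ)/def2-SVP in the gas phase.

How far have the four bonds moved there? At the transition state the four forming and breaking bonds stand, on average, at 19% of their change in bond order; under 40% counts as early and over 60% as late, so it is early; the per cent of the stretch measures something else, the place on the way. At that saddle point, which has come further, C7-C9 or C6-N8? At the transition state, C7-C9 is further along than C6-N8. And N4-C7 against C6-N8? N4-C7 and C6-N8 are about equally far along at the transition state.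

Do the bonds change together or one after the other? Along the path C7-C9 changes before C6-N8. And C6-C2 against N4-C7? Along the path C6-C2 changes before N4-C7. Do C6-N8 and N4-C7 break at separate moments? Along the path N4-C7 and C6-N8 change together. The path runs in two stages through a single transition state, with no minimum between them.

Now C6-N8 and N4-C7 once more, close to the far end of the stretch: what remains of them? As computed, at 99% of the stretch of the path in which the bonds change the electronic energy at B3LYP-D3(BJ)/def2-SVP in the gas phase is 65.0 kcal/mol below the complex of the two partners, with C6-C2 at 1.42 Å (bond order 1.27), C7-C9 at 1.41 Å (1.38), C6-N8 at 2.26 Å (0.10), N4-C7 at 2.33 Å (0.09). The path goes on beyond the point at 99% of that stretch: the energy there is still 33.4 kcal/mol above the minimum at the product end of the path. The calculation gives a reaction energy of -98.4 kcal/mol in electronic energy between the minima at the two ends of the path at B3LYP-D3(BJ)/def2-SVP in the gas phase.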